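Question: in the step `N[CH:3]([OH:2])[CH2:4]C[CH:7]=[O:9]>>N[CH:3]=[O:2].C1[CH:7]([OH:9])[CH2:4]1`, the bonds C4-C7 and O9-H2 have to be made and the bonds C3-C4 and O2-H2 have to be broken; what barrier does this take in two kinds of calculation, and where does the step stand among its class? The steps classed with this one are steps that start from one molecule, taken from two public data sets and computed anew; they share one pattern of bonds with it: a carbon-carbon bond forms, a hydrogen-oxygen bond forms, a carbon-carbon bond breaks, a hydrogen-oxygen bond breaks, a carbon-oxygen single bond becomes a double bond and a carbon-oxygen double bond becomes a single bond. The class takes in which changing bonds share an atom and leaves out all else in a structure; in size the members go up to 10 non-hydrogen atoms. The reactant is one open chain of four carbons. At one end stands C3, which carries an amino group, the hydroxyl oxygen O2 with its hydrogen H2, one further hydrogen and the methylene C4. At the other end stands the aldehyde carbon C7, double-bonded to O9 and joined to an unlabelled methylene that lies between it and C4. C3-C4 breaks, which gives two molecules. C3-O2 rises to a double bond, and C3 is now the carbon of formamide. C7-O9 drops to a single bond. The new bond C4-C7 closes a three-membered ring of C4, C7 and the unlabelled methylene, and C7 now bears the hydroxyl oxygen O9 with the former H2 in cyclopropanol. At the saddle point the reacting atoms C3, O2, H2, O9, C7 and C4 form a ring of six atoms. On geometries from B3LYP-D3(BJ)/def2-SVP throughout: electronic energies in the gas phase, with barriers from the minimum at the reactant end of the path. This step's barrier reads 47.7 kcal/mol at B3LYP-D3(BJ)/def2-SVP and 52.1 kcal/mol at ωB97M-V/def2-TZVP, a move by +4.4 kcal/mol. Over 178 steps of the class, computed alike, that change has a median of +4.3 kcal/mol; its middle eight tenths run from +1.9 kcal/mol to +7.0 kcal/mol: this step lies inside that span. What carries over to a next step computed alike is the barrier at B3LYP-D3(BJ)/def2-SVP plus the class's median, with an allowance of 2.7 kcal/mol, as an estimate of the barrier at ωB97M-V/def2-TZVP: eight of ten or more of the counted steps lay inside. With nothing added this step's barriers at B3LYP-D3(BJ)/def2-SVP and at ωB97M-V/def2-TZVP lie 4.4 kcal/mol apart; once the median is added the distance is 0.1 kcal/mol (the sum: 52.0 kcal/mol): within the allowance. This step is one of the 178 steps counted.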